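Two bonds have to form in `C/[CH:4]=[N+:9]1\CCC(=O)[N-:8]1.C[CH:2]=[O:6]>>C[C@@H:4]1[N:9]2CCC(=O)[N:8]2[O:6][C@@H:2]1C`: C4-C2 and N8-O6. C4-N9 drops to a single bond. C2-O6 drops to a single bond. I read the partners as drawn. N9 carries the positive charge and N8 the negative charge, and the two nitrogens are already bonded to each other. C4 bears a methyl group, and so does the carbonyl carbon C2. Once C4 is joined to C2 and O6 to N8, a new ring closes through N9.

The step drawn here, read from left to right, is a 1,3-dipolar cycloaddition of an azomethine imine to a carbonyl group. This way round is one of two ways in which these two partners could add; calculation alone does not settle which way such partners take in an experiment.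

Now the structures behind the energies. The saddle point, endo in shape, and the minima on both sides were optimised at B3LYP-D3(BJ)/def2-SVP in the gas phase. Every other level here is a single point on those geometries. Two questions are open. How high is the barrier? How far does the number differ from level to level?

I fix the convention: unless the sentence names something else, read every energy as electronic energy at B3LYP-D3(BJ)/def2-SVP in the gas phase and every barrier as measured from the separated molecules. I begin with the level of the optimisation. The calculation gives a 19.5 kcal/mol barrier at B3LYP-D3(BJ)/def2-SVP in the gas phase, in electronic energy, above the separated molecules. For the two ends of the path it gives an 11.8 kcal/mol reaction energy at B3LYP-D3(BJ)/def2-SVP in the gas phase, in electronic energy, between the separate, relaxed molecules of the two sides.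

Next I keep the basis set and change one part of the method's name. I now find a 27.0 kcal/mol barrier at B3LYP/def2-SVP//B3LYP-D3(BJ)/def2-SVP in the gas phase, in electronic energy, above the separated molecules. Its two ends show an 18.3 kcal/mol reaction energy at B3LYP/def2-SVP//B3LYP-D3(BJ)/def2-SVP in the gas phase, in electronic energy, between the separate, relaxed molecules of the two sides. Going from B3LYP-D3(BJ)/def2-SVP to B3LYP/def2-SVP//B3LYP-D3(BJ)/def2-SVP, in electronic energy in the gas phase, raises the barrier, counted from the separated molecules, by 7.5 kcal/mol.

Back to the method of the optimisation, now with another basis set. Here I find a 24.6 kcal/mol barrier at B3LYP-D3(BJ)/def2-TZVP//B3LYP-D3(BJ)/def2-SVP in the gas phase, in electronic energy, above the separated molecules. The ends of the path stand at an 18.5 kcal/mol reaction energy at B3LYP-D3(BJ)/def2-TZVP//B3LYP-D3(BJ)/def2-SVP in the gas phase, in electronic energy, between the separate, relaxed molecules of the two sides. Going from B3LYP-D3(BJ)/def2-SVP to B3LYP-D3(BJ)/def2-TZVP//B3LYP-D3(BJ)/def2-SVP, in electronic energy in the gas phase, raises the barrier, counted from the separated molecules, by 5.1 kcal/mol.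

I stay with that basis set and change the method. This level has a 20.9 kcal/mol barrier at PBE0-D3(BJ)/def2-TZVP//B3LYP-D3(BJ)/def2-SVP in the gas phase, in electronic energy, above the separated molecules. Its ends show a 9.3 kcal/mol reaction energy at PBE0-D3(BJ)/def2-TZVP//B3LYP-D3(BJ)/def2-SVP in the gas phase, in electronic energy, between the separate, relaxed molecules of the two sides. Going from B3LYP-D3(BJ)/def2-SVP to PBE0-D3(BJ)/def2-TZVP//B3LYP-D3(BJ)/def2-SVP, in electronic energy in the gas phase, raises the barrier, counted from the separated molecules, by 1.4 kcal/mol.

One method remains, on two basis sets. I take the Pople basis set now. The calculation shows a 23.7 kcal/mol barrier at M06-2X/6-311+G(d,p)//B3LYP-D3(BJ)/def2-SVP in the gas phase, in electronic energy, above the separated molecules. Its ends show an 8.8 kcal/mol reaction energy at M06-2X/6-311+G(d,p)//B3LYP-D3(BJ)/def2-SVP in the gas phase, in electronic energy, between the separate, relaxed molecules of the two sides. Going from B3LYP-D3(BJ)/def2-SVP to M06-2X/6-311+G(d,p)//B3LYP-D3(BJ)/def2-SVP, in electronic energy in the gas phase, raises the barrier, counted from the separated molecules, by 4.2 kcal/mol.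

Last comes the same method on the other basis set. The calculation there has a 26.2 kcal/mol barrier at M06-2X/def2-TZVP//B3LYP-D3(BJ)/def2-SVP in the gas phase, in electronic energy, above the separated molecules. Its ends show a 10.1 kcal/mol reaction energy at M06-2X/def2-TZVP//B3LYP-D3(BJ)/def2-SVP in the gas phase, in electronic energy, between the separate, relaxed molecules of the two sides. Going from B3LYP-D3(BJ)/def2-SVP to M06-2X/def2-TZVP//B3LYP-D3(BJ)/def2-SVP, in electronic energy in the gas phase, raises the barrier, counted from the separated molecules, by 6.7 kcal/mol.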